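`CO[B:4](OC)[C@H:6]1[CH:1]=[CH:9][C:3](C(F)F)=[CH:5]1`

B4 carries two methoxy groups and sits on C6, the one saturated ring carbon. C6 has C1 and C5 as ring neighbours. C3 bears the difluoromethyl group and sits between C5 and C9. The ring has five carbons. I write the step down: `CO[B:4](OC)[C@H:6]1[CH:1]=[CH:9][C:3](C(F)F)=[CH:5]1>>CO[B:4](OC)[C@@H:1]1[CH:6]=[CH:5][C:3](C(F)F)=[CH:9]1`. B4-C1 forms and B4-C6 breaks. C6-C5 rises to a double bond. C9-C3 rises to a double bond. C1-C9 drops to a single bond. C3-C5 drops to a single bond.

The step drawn here, read from left to right, is a [1,5]-sigmatropic shift of a boryl group around a cyclopentadiene ring.

The two sides of this step are mirror images of one molecule, which a drawing without stereo marks does not show: the step is degenerate.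

How high should the climb be? The forecaster pictured boron bridging C6 and C1 above the ring. It reasoned that the empty p orbital on boron would make the step easy. It argued that the oxygen lone pairs of the methoxy groups would partly fill that orbital and raise the barrier. The difluoromethyl group should offset part of that penalty. And the two ends? The forecaster reasoned that C6 in the reactant and C1 in the product each stood one ring carbon away from C3. It concluded that both ends were one constitutional isomer related by a mirror operation. It expected no energy gap between them.

I fix the convention now: unless the sentence names something else, read every energy as electronic energy at ωB97M-V/def2-TZVP on geometries from B3LYP-D3(BJ)/def2-SVP in the gas phase and every barrier as measured from the reactant at its lowest located minimum. The calculation gives a barrier of 15.6 kcal/mol at ωB97M-V/def2-TZVP//B3LYP-D3(BJ)/def2-SVP in the gas phase, in electronic energy, above the reactant at its lowest located minimum. On the height of this climb, the blind forecast of 17.0 kcal/mol for the barrier in electronic energy above the reactant at its lowest located minimum at ωB97M-V/def2-TZVP//B3LYP-D3(BJ)/def2-SVP in the gas phase came out 1.4 kcal/mol too high, which counts as a hit.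

I commit to that bare number and start adding terms. Zero-point energy is the vibrational energy that a molecule keeps even at absolute zero. With that term I have a barrier of 14.3 kcal/mol at ωB97M-V/def2-TZVP//B3LYP-D3(BJ)/def2-SVP in the gas phase, in electronic energy with zero-point energy, above the reactant at its lowest located minimum. Next I take enthalpy and find a barrier of 14.2 kcal/mol at ωB97M-V/def2-TZVP//B3LYP-D3(BJ)/def2-SVP in the gas phase, in enthalpy, above the reactant at its lowest located minimum. The harmonic treatment of free energy brings a barrier of 13.8 kcal/mol at ωB97M-V/def2-TZVP//B3LYP-D3(BJ)/def2-SVP in the gas phase, in free energy (harmonic, 1 atm), above the reactant at its lowest located minimum. I switch the standard state and write down a barrier of 13.8 kcal/mol at ωB97M-V/def2-TZVP//B3LYP-D3(BJ)/def2-SVP in the gas phase, in free energy (harmonic, 1 M), above the reactant at its lowest located minimum. Now I treat the low modes and get a barrier of 14.3 kcal/mol at ωB97M-V/def2-TZVP//B3LYP-D3(BJ)/def2-SVP in the gas phase, in free energy (low modes after Grimme, 1 atm), above the reactant at its lowest located minimum. I switch the standard state once again and note a barrier of 14.3 kcal/mol at ωB97M-V/def2-TZVP//B3LYP-D3(BJ)/def2-SVP in the gas phase, in free energy (low modes after Grimme, 1 M), above the reactant at its lowest located minimum.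

That settles the kinds of energy. I keep the structures and change the method.

Level after level on the same structures (the saddle point and the minima on both sides, from B3LYP-D3(BJ)/def2-SVP), the barrier in electronic energy above the reactant at its lowest located minimum in the gas phase reads 16.6 kcal/mol at B3LYP-D3(BJ)/def2-SVP, 16.9 kcal/mol at B3LYP-D3(BJ)/def2-TZVP, 17.1 kcal/mol at ωB97X-D/6-311+G(d,p), 16.2 kcal/mol at ωB97X-D/def2-SVP and 15.6 kcal/mol at ωB97M-V/def2-TZVP.

I check each method against the one that made the geometries. Set against B3LYP-D3(BJ)/def2-SVP, B3LYP-D3(BJ)/def2-TZVP//B3LYP-D3(BJ)/def2-SVP moves the barrier, counted from the reactant at its lowest located minimum, by 0.3 kcal/mol: the two values count as about the same; both barriers are in electronic energy in the gas phase. Set against B3LYP-D3(BJ)/def2-SVP, ωB97X-D/6-311+G(d,p)//B3LYP-D3(BJ)/def2-SVP moves the barrier, counted from the reactant at its lowest located minimum, by 0.5 kcal/mol: the two values count as about the same; both barriers are in electronic energy in the gas phase. Set against B3LYP-D3(BJ)/def2-SVP, ωB97X-D/def2-SVP//B3LYP-D3(BJ)/def2-SVP moves the barrier, counted from the reactant at its lowest located minimum, by 0.4 kcal/mol: the two values count as about the same; both barriers are in electronic energy in the gas phase.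

Last, I go to where the step leads. The path ends with a 0.8 kcal/mol reaction energy at ωB97M-V/def2-TZVP//B3LYP-D3(BJ)/def2-SVP in the gas phase, in electronic energy, between the minima at the two ends of the path. The first method has a 0.3 kcal/mol reaction energy at B3LYP-D3(BJ)/def2-SVP in the gas phase, in electronic energy, between the minima at the two ends of the path. I also note a 0.0 kcal/mol reaction energy at ωB97M-V/def2-TZVP//B3LYP-D3(BJ)/def2-SVP in the gas phase, in electronic energy, between the reactant and the product, each at its lowest located minimum. The blind forecast of 0.0 kcal/mol for the reaction energy in electronic energy between the reactant and the product, each at its lowest located minimum at ωB97M-V/def2-TZVP//B3LYP-D3(BJ)/def2-SVP in the gas phase came out exactly right, which counts as a hit.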